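`COC(=O)C[C:2]#[N+:7][S-:8].C[C:1]#[C:9]C(F)(F)F`

The one position that varies in this series is the group on C2, and four groups are tried there: (methoxycarbonyl)methyl, 2-fluorophenyl, 4-chlorophenyl and phenyl. The reaction of the (methoxycarbonyl)methyl member, with its reacting atoms labelled, is `COC(=O)C[C:2]#[N+:7][S-:8].C[C:1]#[C:9]C(F)(F)F>>COC(=O)C[c:2]1[n:7][s:8][c:9](C(F)(F)F)[c:1]1C`. Its reactant `COC(=O)CC#[N+][S-]` has three counterparts, `Fc1ccccc1C#[N+][S-]`, `[S-][N+]#Cc1ccc(Cl)cc1` and `[S-][N+]#Cc1ccccc1`, and all four meet the same alkyne, `CC#CC(F)(F)F`.

In each of the four reactants, C2 is drawn triple-bonded to N7, N7 carries a formal positive charge and is bonded to S8, and S8 carries a formal negative charge. The alkyne has its triple bond between C1 and C9. C1 bears a methyl group and C9 bears a trifluoromethyl group. Two bonds form in every member: C2-C1 and S8-C9. C2-N7 and C1-C9, drawn as triple bonds in the reactants, are ring bonds in the product. Each product as drawn holds a five-membered ring with one nitrogen, one sulfur and three carbons. In all four products the methyl group stands on the ring carbon next to the one that bears the varied group, and the trifluoromethyl group stands on the ring carbon bonded to sulfur.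

What differs is attached directly to C2, one of the atoms that takes up a new bond. Three members form one group as drawn: each has a benzene ring bonded to C2 through a ring carbon. In 2-fluorophenyl the fluorine sits on the ring carbon next to that point of attachment, three bonds from C2. In 4-chlorophenyl the chlorine sits on the ring carbon opposite it, five bonds from C2. Phenyl carries no halogen. The (methoxycarbonyl)methyl member forms a group of its own: a methylene carbon lies between C2 and the ester group, the carbonyl carbon stands two bonds from C2, and no ring is attached there. The atoms C1, N7, S8 and C9 are the same in all four drawings.

This drawing leaves several questions open. How high is the climb to the transition state in each member? Does the member with the methylene carbon part from the three with a benzene ring? Which other quantity changes from member to member along with the barrier?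

For the energies that follow, the level is ωB97M-V/def2-TZVP//B3LYP-D3(BJ)/def2-SVP in the gas phase, the energies are given in electronic energy and a barrier is counted from the separated molecules, unless something else is named. In rising order of the barrier in electronic energy above the separated molecules at ωB97M-V/def2-TZVP//B3LYP-D3(BJ)/def2-SVP in the gas phase: the (methoxycarbonyl)methyl member, 10.6 kcal/mol, and the 2-fluorophenyl member, 10.7 kcal/mol, and the 4-chlorophenyl member, 11.0 kcal/mol, and the phenyl member, 11.0 kcal/mol, about the same. The spread of these values comes out as a range of 0.4 kcal/mol between the lowest and the highest value of the barrier in electronic energy above the separated molecules at ωB97M-V/def2-TZVP//B3LYP-D3(BJ)/def2-SVP in the gas phase in the series. Beside it stands a range of 1.9 kcal/mol between the lowest and the highest value of the barrier in electronic energy above the separated molecules at B3LYP-D3(BJ)/def2-SVP in the gas phase in the series.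

The next quantity to ask about is the energy of the whole reaction, from the separate reactants to the ring. The calculation gives a reaction energy for the (methoxycarbonyl)methyl member of -89.8 kcal/mol in electronic energy between the separate, relaxed molecules of the two sides at ωB97M-V/def2-TZVP//B3LYP-D3(BJ)/def2-SVP in the gas phase. Next comes a reaction energy for the 2-fluorophenyl member of -86.9 kcal/mol in electronic energy between the separate, relaxed molecules of the two sides at ωB97M-V/def2-TZVP//B3LYP-D3(BJ)/def2-SVP in the gas phase. The third value is a reaction energy for the 4-chlorophenyl member of -85.9 kcal/mol in electronic energy between the separate, relaxed molecules of the two sides at ωB97M-V/def2-TZVP//B3LYP-D3(BJ)/def2-SVP in the gas phase. The fourth is a reaction energy for the phenyl member of -85.1 kcal/mol in electronic energy between the separate, relaxed molecules of the two sides at ωB97M-V/def2-TZVP//B3LYP-D3(BJ)/def2-SVP in the gas phase.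

The transition states come next, and with them a measure of bonding. Bond orders are Wiberg bond orders in the IAO basis, at B3LYP-D3(BJ)/def2-SVP. Where along the path does the saddle point stand? The transition state is early in all four members. How far have the two forming bonds come in each member? On average the two forming bonds stand at 17% of their change in bond order at the transition state of the (methoxycarbonyl)methyl member, and on average the two forming bonds stand at 18% of their change in bond order at the transition state of the 2-fluorophenyl member. For the remaining pair, on average the two forming bonds stand at 19% of their change in bond order at the transition state of the 4-chlorophenyl member, and on average the two forming bonds stand at 19% of their change in bond order at the transition state of the phenyl member.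

The distances between the reacting atoms give a second view of the same saddle points. For the new bond to sulfur, in rising order of the length of S8-C9 at the transition state: the 4-chlorophenyl member, 2.60 Å, and the phenyl member, 2.60 Å, and the 2-fluorophenyl member, 2.62 Å, about the same; the (methoxycarbonyl)methyl member, 2.69 Å. The new carbon-carbon bond of the ester-bearing member has C2-C1 at 2.41 Å at the transition state of the (methoxycarbonyl)methyl member, and the optimised structure of the fluorinated member has C2-C1 at 2.40 Å at the transition state of the 2-fluorophenyl member. The two remaining structures have C2-C1 at 2.40 Å at the transition state of the 4-chlorophenyl member and C2-C1 at 2.39 Å at the transition state of the phenyl member.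

How evenly do the two new bonds share the change? The calculation finds a synchronicity of 0.95 at the transition state of the (methoxycarbonyl)methyl member and a synchronicity of 0.91 at the transition state of the 2-fluorophenyl member. In the remaining pair there is a synchronicity of 0.89 at the transition state of the 4-chlorophenyl member and a synchronicity of 0.89 at the transition state of the phenyl member. Bond by bond, S8-C9 and C2-C1 are about equally far along at the transition state of the (methoxycarbonyl)methyl member. Among the members with a benzene ring, at the transition state of the 2-fluorophenyl member, S8-C9 and C2-C1 are about equally far along, and at the transition state of the phenyl member, S8-C9 and C2-C1 are about equally far along. In the chlorine-bearing structure, too, S8-C9 and C2-C1 are about equally far along at the transition state of the 4-chlorophenyl member.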